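`CCC[C:3]1=[C:1](C)[CH2:4][O:5][C:2](=O)[CH2:7]1>>CCC[C:3]([C:1](C)=[CH2:4])=[CH2:7].O=[C:2]=[O:5]`

`CC(=O)O[C:3]1=[C:1](C)[CH2:4][O:5][C:2](=O)[CH2:7]1>>CC(=O)O[C:3]([C:1](C)=[CH2:4])=[CH2:7].O=[C:2]=[O:5]`

The pair shown is made of two reactions of a single class: each time, from left to right as drawn, a retro-hetero-Diels-Alder loss of carbon dioxide from a 3,6-dihydro-2-pyranone to a diene.

The single change between the two structures is the group on C3: a propyl group in the propyl member, an acetoxy group in the acetoxy member. The propyl group is joined to C3 through a carbon atom, the acetoxy group through an oxygen atom. In each member the left-hand side is one molecule, a six-membered ring with one oxygen atom in it. The right-hand side is two molecules, an open-chain diene and carbon dioxide. In both members the changes in bonds are identical. C7-C2 breaks and C4-O5 breaks, which opens the ring at two places. O5-C2 rises to a double bond, and C2 with its two oxygen atoms makes up the carbon dioxide. C7-C3 rises to a double bond, C1-C4 rises to a double bond, and C3-C1 drops to a single bond, and the chain C7, C3, C1, C4 is the diene. C3 is thus one of the atoms whose bonds change, and the varied group stands directly on it on both sides: on the left on a ring carbon of the C3-C1 double bond, on the right on an inner carbon of the diene, bonded to C7 and C1.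

Lower means further towards the negative; at 1.0 kcal/mol or less apart, two reaction energies are too close to call; what is compared throughout is the electronic reaction energy at B3LYP-D3(BJ)/def2-SVP; the four numbers rest on the structures optimised in the gas phase; either member's reaction energy is a difference between the separate, relaxed molecules of the two sides: right-hand side less left-hand side.

In the gas phase, 4.5 kcal/mol is computed as the reaction energy of the propyl member, 4.3 kcal/mol as that of the acetoxy member: a difference of 0.2 kcal/mol, too close to call.

The propyl member has a reaction energy of 8.6 kcal/mol in a conductor-like polarizable continuum model of acetonitrile, the acetoxy member one of 6.7 kcal/mol; the difference comes to 1.9 kcal/mol, and the lower value belongs to the acetoxy member.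

On paper, the acetoxy member's reaction forwards and the propyl member's backwards add up to an exchange, whose energy is the acetoxy member's reaction energy less the propyl member's.

Putting the conductor-like model of acetonitrile in place of the gas phase shifts the propyl member's reaction energy by +4.1 kcal/mol and the acetoxy member's by +2.4 kcal/mol; the difference reads -0.2 kcal/mol in the gas phase and -1.9 kcal/mol in the conductor-like model of acetonitrile and so changes by 1.7 kcal/mol.

For 300 counted pairs from 247 reactions of the class, signs aside, the median is 3.2 kcal/mol for a reaction energy's shift and 0.5 kcal/mol for a difference's change, and 1.0 kcal/mol bounds the change in eight pairs out of ten; of 215 pairs with a lower member in the gas phase, that member is still the lower in the conductor-like model of acetonitrile in 198, the other one in 1, and the call is too close in 16; this pair is one of the pairs counted for the class.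

On a further pair from this class, carry the difference in the gas phase over unchanged; eight times out of ten the difference in the conductor-like model of acetonitrile lies within 1.0 kcal/mol of that; the lower member stays the lower in 198 of 215 pairs that can be ranked; a difference changes by 0.5 kcal/mol in the median, a reaction energy on its own shifts by 3.2 kcal/mol: at least twice as much; the accuracy of the continuum model is not what these counts test.

Carried over unchanged, this pair's difference would be off by 1.7 kcal/mol, outside the 1.0 kcal/mol allowed; the call is too close in the gas phase; in the conductor-like model of acetonitrile the lower reaction energy belongs to the acetoxy member.

How often such an estimate holds was counted on some computed cases of the class; for further cases it may hold less often.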